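Structures first: `C[Si](C)(C)[C:5](/[CH:2]=[CH:7]\[CH3:1])=[CH:6]\F>>C[Si](C)(C)/[C:5](=[CH:2]/[CH:7]=[CH2:1])[CH2:6]F`. C6 carries the fluorine and one hydrogen. Its neighbour C5 carries the trimethylsilyl group and is also bonded to C2, which is bonded to C7. C1 is the methyl carbon at the far end of the chain, bonded to C7, and H1 is one of its hydrogens. Reading the two sides against each other, H1-C1 breaks and H1-C6 forms. C7-C2 drops to a single bond and C1-C7 rises to a double bond. C5-C6 drops to a single bond and C2-C5 rises to a double bond.

The step drawn here, read from left to right, is a [1,5]-sigmatropic hydrogen shift.

The forecaster reasoned that a strong carbon-hydrogen bond would have to break while the new one was still forming. It thought the substituents would hardly help. The trimethylsilyl group was expected to act as a spectator. The forecaster reasoned that the fluorine would make C6 a poorer acceptor for the hydrogen, and it thought the barrier might go up slightly. The forecaster expected conjugation to stay on both sides of the step. The forecaster mistakenly saw a net loss of alkyl substitution on the alkenes, which in fact trade a methyl on C7 for a fluoromethyl on C5, and it reasoned that such a loss should cost energy. Turning the vinylic fluorine into an allylic one should cost energy too. The forecaster concluded that the product would lie somewhat above the reactant.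

What follows is electronic energy at ωB97M-V/def2-TZVP on geometries from B3LYP-D3(BJ)/def2-SVP in the gas phase, with each barrier counted from the reactant at its lowest located minimum, wherever nothing else is named. The saddle point stands at a barrier of 36.6 kcal/mol at ωB97M-V/def2-TZVP//B3LYP-D3(BJ)/def2-SVP in the gas phase, in electronic energy, above the reactant at its lowest located minimum. The blind forecast of 37.0 kcal/mol for the barrier in electronic energy above the reactant at its lowest located minimum at ωB97M-V/def2-TZVP//B3LYP-D3(BJ)/def2-SVP in the gas phase turned out 0.4 kcal/mol too high, which counts as a hit.

Now the kinds of energy for that same saddle point. Zero-point energy brings a barrier of 34.1 kcal/mol at ωB97M-V/def2-TZVP//B3LYP-D3(BJ)/def2-SVP in the gas phase, in electronic energy with zero-point energy, above the reactant at its lowest located minimum. Enthalpy brings a barrier of 33.3 kcal/mol at ωB97M-V/def2-TZVP//B3LYP-D3(BJ)/def2-SVP in the gas phase, in enthalpy, above the reactant at its lowest located minimum. Free energy then gives a barrier of 35.6 kcal/mol at ωB97M-V/def2-TZVP//B3LYP-D3(BJ)/def2-SVP in the gas phase, in free energy (harmonic, 1 atm), above the reactant at its lowest located minimum. The treatment of low modes after Grimme places each vibration's entropy between that of a harmonic oscillator and that of a free rotor, the softer the vibration the closer to the rotor, while zero-point energy and enthalpy stay harmonic. With it the climb comes to a barrier of 35.1 kcal/mol at ωB97M-V/def2-TZVP//B3LYP-D3(BJ)/def2-SVP in the gas phase, in free energy (low modes after Grimme, 1 atm), above the reactant at its lowest located minimum. The other standard state leaves a barrier of 35.6 kcal/mol at ωB97M-V/def2-TZVP//B3LYP-D3(BJ)/def2-SVP in the gas phase, in free energy (harmonic, 1 M), above the reactant at its lowest located minimum and a barrier of 35.1 kcal/mol at ωB97M-V/def2-TZVP//B3LYP-D3(BJ)/def2-SVP in the gas phase, in free energy (low modes after Grimme, 1 M), above the reactant at its lowest located minimum.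

Next, the levels of theory. Side by side, on the geometries optimised at B3LYP-D3(BJ)/def2-SVP, the saddle point's and those of the minima on both sides, the barrier in electronic energy above the reactant at its lowest located minimum in the gas phase comes to 32.4 kcal/mol at B3LYP-D3(BJ)/def2-SVP, 33.6 kcal/mol at B3LYP-D3(BJ)/def2-TZVP, 36.0 kcal/mol at M06-2X/6-311+G(d,p), 36.7 kcal/mol at M06-2X/6-31G(d) and 36.6 kcal/mol at ωB97M-V/def2-TZVP. Staying with the geometry's own functional, set against B3LYP-D3(BJ)/def2-SVP, B3LYP-D3(BJ)/def2-TZVP//B3LYP-D3(BJ)/def2-SVP raises the barrier, counted from the reactant at its lowest located minimum, by 1.2 kcal/mol; both barriers are in electronic energy in the gas phase. Changing the functional, set against B3LYP-D3(BJ)/def2-SVP, M06-2X/6-311+G(d,p)//B3LYP-D3(BJ)/def2-SVP raises the barrier, counted from the reactant at its lowest located minimum, by 3.6 kcal/mol; both barriers are in electronic energy in the gas phase. With the second basis set of that functional, set against B3LYP-D3(BJ)/def2-SVP, M06-2X/6-31G(d)//B3LYP-D3(BJ)/def2-SVP raises the barrier, counted from the reactant at its lowest located minimum, by 4.3 kcal/mol; both barriers are in electronic energy in the gas phase.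

Last, where the step leads. The path carries a reaction energy of 3.8 kcal/mol at B3LYP-D3(BJ)/def2-SVP in the gas phase, in electronic energy, between the minima at the two ends of the path. It also carries a reaction energy of 3.7 kcal/mol at ωB97M-V/def2-TZVP//B3LYP-D3(BJ)/def2-SVP in the gas phase, in electronic energy, between the minima at the two ends of the path. The step shows a reaction energy of 1.8 kcal/mol at ωB97M-V/def2-TZVP//B3LYP-D3(BJ)/def2-SVP in the gas phase, in electronic energy, between the reactant and the product, each at its lowest located minimum. The blind forecast of 3.0 kcal/mol for the reaction energy in electronic energy between the reactant and the product, each at its lowest located minimum at ωB97M-V/def2-TZVP//B3LYP-D3(BJ)/def2-SVP in the gas phase turned out 1.2 kcal/mol too high, which counts as a hit.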